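I start with the drawing. The first member is `Fc1ccc([C:1]#[N+:7][O-:4])cc1.C[C:9]#[C:6]C>>C[c:9]1[c:1](-c2ccc(F)cc2)[n:7][o:4][c:6]1C`. C1 carries the 4-fluorophenyl group. N7 is its neighbour, and O4 hangs on N7. The other partner is `C[C:9]#[C:6]C`, with one methyl group on C9 and one on C6. Two bonds must form: C1-C9 and O4-C6. I commit to that. Closing them gives a ring of five atoms: C1, N7, O4, C6 and C9.

Now the other three partners. The isopropyl member has `CC(C)[C:1]#[N+:7][O-:4]`. The 2-fluorophenyl member has `[O-:4][N+:7]#[C:1]c1ccccc1F`. The 2-chlorophenyl member has `[O-:4][N+:7]#[C:1]c1ccccc1Cl`. The alkyne stays the same in all four, and only the group on C1 changes. That group is bonded directly to a reacting atom. C9, with its methyl group, is the atom that will bond to C1.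

I sort the members. Three put a benzene ring on C1, and one puts an isopropyl group there. In the 4-fluorophenyl group, the fluorine stands para, opposite the ring carbon bound to C1. In the other two rings, the halogen stands ortho, on the ring carbon right next to that one. So I have one alkyl member, one para halogen and two ortho halogens.

What would one expect from the drawings alone? The forecaster reasoned that an aryl group would conjugate with the dipole and ease the bending of its linear carbon-nitrogen-oxygen unit. It thought that an isopropyl group would give none of this, and it expected the highest barrier for that member. The forecaster reasoned that the para fluorine would leave the ring coplanar with the dipole, so the 4-fluorophenyl member should have the lowest barrier. It argued that an ortho halogen would twist the ring partly out of conjugation. The forecaster judged that fluorine would be small enough to keep the 2-fluorophenyl member close behind. It expected that chlorine would twist the ring further, and that the 2-chlorophenyl member would come third, still below the isopropyl member.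

I need energies now. The level is ωB97M-V/def2-TZVP//B3LYP-D3(BJ)/def2-SVP in the gas phase, the energies are given in electronic energy and a barrier is counted from the separated molecules, unless something else is named. Now the barriers themselves. The blind forecast that the barriers would rise in the order the 4-fluorophenyl member, the 2-fluorophenyl member, the 2-chlorophenyl member and the isopropyl member stays open: the calculation does not settle it: in rising order of the barrier in electronic energy above the separated molecules at ωB97M-V/def2-TZVP//B3LYP-D3(BJ)/def2-SVP in the gas phase: the 2-chlorophenyl member, 16.5 kcal/mol, and the 2-fluorophenyl member, 16.7 kcal/mol, and the 4-fluorophenyl member, 16.8 kcal/mol, and the isopropyl member, 17.3 kcal/mol, about the same. The four values span a range of 0.8 kcal/mol between the lowest and the highest value of the barrier in electronic energy above the separated molecules at ωB97M-V/def2-TZVP//B3LYP-D3(BJ)/def2-SVP in the gas phase in the series.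

I turn to the far end of the path. Does the reaction energy differ from member to member? The calculation assigns a reaction energy of -82.7 kcal/mol in electronic energy between the separate, relaxed molecules of the two sides at ωB97M-V/def2-TZVP//B3LYP-D3(BJ)/def2-SVP in the gas phase for the 4-fluorophenyl member. Next stands a reaction energy of -82.3 kcal/mol in electronic energy between the separate, relaxed molecules of the two sides at ωB97M-V/def2-TZVP//B3LYP-D3(BJ)/def2-SVP in the gas phase for the isopropyl member. Beside it I put a reaction energy of -83.4 kcal/mol in electronic energy between the separate, relaxed molecules of the two sides at ωB97M-V/def2-TZVP//B3LYP-D3(BJ)/def2-SVP in the gas phase for the 2-fluorophenyl member. I add a reaction energy of -82.6 kcal/mol in electronic energy between the separate, relaxed molecules of the two sides at ωB97M-V/def2-TZVP//B3LYP-D3(BJ)/def2-SVP in the gas phase for the 2-chlorophenyl member.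

Back to the saddle point, where I want the geometry and the bonding. Bond orders are Wiberg bond orders in the IAO basis and charges are IAO charges, at B3LYP-D3(BJ)/def2-SVP. The transition state is early in all four members. How long are the two forming contacts? The optimised structures show 2.24 Å for C1-C9 and 2.32 Å for O4-C6 at the transition state of the 4-fluorophenyl member, and 2.25 Å for C1-C9 and 2.34 Å for O4-C6 at the transition state of the isopropyl member. Then come 2.24 Å for C1-C9 and 2.33 Å for O4-C6 at the transition state of the 2-fluorophenyl member, and 2.24 Å for C1-C9 and 2.33 Å for O4-C6 at the transition state of the 2-chlorophenyl member.

How far has each new bond come in bond order? I begin with the para halogen. C1-C9 has covered 21% of the way to its product bond order at the transition state of the 4-fluorophenyl member, and O4-C6 has covered 17% of the way to its product bond order. I check the alkyl case. C1-C9 has covered 22% of the way to its product bond order at the transition state of the isopropyl member, and O4-C6 has covered 17% of the way to its product bond order. I check the two ortho halogens. C1-C9 has covered 21% of the way to its product bond order at the transition state of the 2-fluorophenyl member, and O4-C6 has covered 17% of the way to its product bond order. C1-C9 has covered 21% of the way to its product bond order at the transition state of the 2-chlorophenyl member, and O4-C6 has covered 17% of the way to its product bond order.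

Last, the charges, one atom at a time. I take the oxygen end. The saddle points carry a charge of -0.33 e on O4 at the transition state of the 4-fluorophenyl member, and a charge of -0.34 e on O4 at the transition state of the isopropyl member. The ortho rings give a charge of -0.32 e on O4 at the transition state of the 2-fluorophenyl member, and a charge of -0.32 e on O4 at the transition state of the 2-chlorophenyl member. I take the alkyne carbon that meets C1. There I find a charge of -0.09 e on C9 at the transition state of the 4-fluorophenyl member, and a charge of -0.09 e on C9 at the transition state of the isopropyl member. The ortho rings give a charge of -0.08 e on C9 at the transition state of the 2-fluorophenyl member, and a charge of -0.08 e on C9 at the transition state of the 2-chlorophenyl member.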